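Let us start with what stands on the board. One partner is `[CH2:6]=[C:1](C)C`: C1 carries two methyl groups and is doubly bonded to the methylene end C6. The other is `[CH3:8][CH:5]=[C:7]=O`: C7 sits between the oxygen and C5 with a double bond to each, and C5 carries the methyl carbon C8, one of whose hydrogens is H8. The product is `C=CC(=O)C(C)(C)C`, and the labelled reaction is `C[C:1](C)=[CH2:6].O=[C:7]=[CH:5][CH3:8]>>C[C:1](C)([C:7](=O)[CH:5]=[CH2:8])[CH3:6]`.

We read the bond changes off the drawings. C8-H8 breaks. C6-H8 forms. C1-C7 forms, so C1 ends up with four carbon neighbours. C1-C6 drops to a single bond, C7-C5 drops to a single bond, and C5-C8 rises to a double bond. The reacting atoms C1, C6, H8, C8, C5 and C7 make a ring of six at the transition state.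

What would one expect from the structures alone? The forecaster reasoned that the methyl hydrogens next to the cumulated carbonyl should be acidic, a mistaken premise: they are β to the carbonyl, not α, so losing one gives no enolate. It reasoned that C6 would take up a proton, while the two methyl groups would support positive character at C1. The forecaster concluded that the hydrogen shift would run ahead of the closing of the carbon-carbon bond, and that the path would pass one saddle point but show two stages. The forecaster judged that the transition state should be central. The forecaster argued that a plain alkene should be a poor partner for this kind of addition, and it reasoned that moving a hydrogen between two carbons with no heteroatom to help would cost energy, so it expected the barrier to reflect both.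

Now we walk the path. We write two conventions on the board: unless something else is named, an energy here is an electronic energy at B3LYP-D3(BJ)/def2-SVP in the gas phase, and a barrier is counted from the complex of the two partners; and the bond orders are of Wiberg's kind, in the IAO basis.

The place to look is the top of the climb, with H8 between its two carbons and C1 facing C7: at 42% of the stretch of the path in which the bonds change the electronic energy at B3LYP-D3(BJ)/def2-SVP in the gas phase is 38.1 kcal/mol above the complex of the two partners, with C6-H8 at 1.38 Å (bond order 0.46), C1-C7 at 2.20 Å (0.35), C8-H8 at 1.34 Å (0.48). As for the hydrogen's two bonds, C8-H8 and C6-H8 are about equally far along at the transition state. On the location of the saddle point, the blind forecast that the transition state would be central holds: judged by how far the bond changes have come, the transition state is central.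

How high is that? The calculation gives a 38.1 kcal/mol barrier in electronic energy above the complex of the two partners at B3LYP-D3(BJ)/def2-SVP in the gas phase. On the same geometries it gives a 46.0 kcal/mol barrier in electronic energy above the complex of the two partners at ωB97M-V/def2-TZVP//B3LYP-D3(BJ)/def2-SVP in the gas phase. On the height, the blind forecast of 33.0 kcal/mol for the barrier in electronic energy above the complex of the two partners at B3LYP-D3(BJ)/def2-SVP in the gas phase came out 5.1 kcal/mol too low.

Next we ask where each bond passes its midpoint. For the bond being given up, C8-H8 reaches half of its change at 42% of the stretch of the path in which the bonds change. For the new bond to hydrogen, C6-H8 reaches half of its change at 43% of that stretch. For the carbon-carbon bond, C1-C7 reaches half of its change at 50% of that stretch. On the sequence, the blind forecast that C8-H8 would change before C1-C7 along the path has the numbers leaning in its favour: they put C8-H8 ahead, though not by enough on every measure for a firm call. On the shape of the path, the forecast that the path would run in two stages does not hold: along the path the bonds change in one stage.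

What is left is the product end, where we look at how long C1-C7 still is and where H8 has settled: at 100% of the stretch of the path in which the bonds change the electronic energy at B3LYP-D3(BJ)/def2-SVP in the gas phase is -0.2 kcal/mol above the complex of the two partners, with C6-H8 at 1.09 Å (bond order 0.93), C1-C7 at 1.69 Å (0.86), C8-H8 at 2.01 Å (0.03).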